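One bond has to go in `CO[C@:2]1(C(C)(C)C)[CH:9]=[CH:8][C:3]1=O`: C3-C2. I draw no bond between atoms that were apart. Let me read the structure before I touch it. The ring holds four carbon atoms. C2 carries the methoxy group and the tert-butyl group. C3 is the carbonyl carbon. C8 and C9 each carry one hydrogen and share the ring double bond.

Now I cut. C3-C2 breaks and the ring opens. The carbons now run in a chain: C2, C9, C8, C3, with the oxygen on C3. Three more bonds change as drawn. C9-C2 rises to a double bond. C3-C8 rises to a double bond. C8-C9 drops to a single bond. C3 now has double bonds on both sides, to C8 and to the oxygen, so the chain ends in a ketene. C2 is a stereocentre in the ring and stops being one in the open chain. The new C9-C2 double bond has two possible arrangements, and that is the fork.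

Both paths break the same bond and start from the same ring. They go by different names. The first is the Z-alkene path, `CO[C@:2]1(C(C)(C)C)[CH:9]=[CH:8][C:3]1=O>>CO/[C:2](C(C)(C)C)=[CH:9]\[CH:8]=[C:3]=O`. Its methoxy group and C8 stand on the same side of C9-C2. The second is the E-alkene path, `CO[C@:2]1(C(C)(C)C)[CH:9]=[CH:8][C:3]1=O>>CO/[C:2](C(C)(C)C)=[CH:9]/[CH:8]=[C:3]=O`. Its tert-butyl group and C8 share a side of C9-C2.

That leaves me three questions. How high is each saddle point above the shared ring? How do the two open chains compare with that ring? What do the two transition states have in common?

I fix my convention before I write any energy. The setting, unless another is named: electronic energy, ωB97M-V/def2-TZVP//B3LYP-D3(BJ)/def2-SVP, the gas phase; a barrier is measured from the reactant at its lowest located minimum.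

I follow the ring to each saddle point, taking the two paths as one pair from the shared zero. In the calculation, from the Z-alkene path to the E-alkene path the barrier in electronic energy above the reactant at its lowest located minimum at ωB97M-V/def2-TZVP//B3LYP-D3(BJ)/def2-SVP in the gas phase goes down by 7.0 kcal/mol, from 36.4 kcal/mol to 29.4 kcal/mol. On those two barriers, the E-alkene path is favoured over the Z-alkene path, of the paths computed.

Now the two open chains. The reaction energy in electronic energy between the reactant and the product, each at its lowest located minimum at ωB97M-V/def2-TZVP//B3LYP-D3(BJ)/def2-SVP in the gas phase on the Z-alkene path, -2.2 kcal/mol, is lower than that on the E-alkene path, 0.2 kcal/mol.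

Next I go back to the saddle points and look at the breaking bond and its two carbons. I need my terms for that. Charges are IAO charges and bond orders are Wiberg bond orders in the IAO basis, at B3LYP-D3(BJ)/def2-SVP. I compare C3-C2 and the charges on its two atoms across the pair. At this point, the two paths are about the same in the share of its change in bond order that C3-C2 has made, the charge on C3 and the charge on C2, all at the transition state.

One more pair of barriers stands beside the first. The barrier in electronic energy above the reactant at its lowest located minimum at B3LYP-D3(BJ)/def2-SVP in the gas phase on the E-alkene path, 25.2 kcal/mol, is lower than that on the Z-alkene path, 31.9 kcal/mol.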